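The 2-pyridyl member: `O=[C:6]1[O:5][CH2:4][C@H:3]1c1ccccn1>>O=[C:6]=[O:5].c1ccc([CH:3]=[CH2:4])nc1`. The 4-pyridyl member: `O=[C:6]1[O:5][CH2:4][C@H:3]1c1ccncc1>>O=[C:6]=[O:5].c1cc([CH:3]=[CH2:4])ccn1`. Taken from left to right as drawn, the one reaction is a loss of carbon dioxide from a beta-lactone ([2+2] cycloreversion to an alkene) and so is the other.

The single change between the two structures is where the nitrogen stands in the pyridyl group on C3. In the 2-pyridyl member the nitrogen is the direct neighbour of the ring carbon bonded to C3; in the 4-pyridyl member it stands opposite that ring carbon. Left-hand side of each member: one molecule, a four-membered lactone ring carrying the pyridyl group. The lactone ring is made of C3, C4, O5 and C6, with C6 the carbonyl carbon and C4 the methylene carbon. Right-hand side of each member: two molecules, carbon dioxide, built from C6, O5 and the carbonyl oxygen, and a pyridine carrying the two-carbon unit C3 and C4. The bond changes are the same in both members. C3-C6 breaks and C4-O5 breaks, which opens the lactone ring. C3-C4 rises to a double bond, and O5-C6 rises to a double bond. The pyridyl group sits directly on C3, an atom whose bonds change: a ring atom on the left-hand side, one end of the new double bond on the right-hand side.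

For both members the reaction energy is taken between the separate, relaxed molecules of the two sides, right-hand side less left-hand side; lower means further towards the negative; at 1.0 kcal/mol or less apart, two reaction energies are too close to call; the four numbers rest on the structures optimised in the gas phase; only the medium changes; the reaction energies stay electronic and at B3LYP-D3(BJ)/def2-SVP. In the gas phase the reaction energy of the 2-pyridyl member is -13.0 kcal/mol and that of the 4-pyridyl member -14.6 kcal/mol; the two differ by 1.6 kcal/mol, with the 4-pyridyl member the lower. Taken in a conductor-like polarizable continuum model of toluene, the reaction energy is -12.1 kcal/mol in the 2-pyridyl member's case and -13.0 kcal/mol in the 4-pyridyl member's; neither is named as the lower, since 0.9 kcal/mol is too close to call. The 4-pyridyl member's reaction energy less the 2-pyridyl member's equals the energy of an exchange on paper, in which the 4-pyridyl member's reaction runs forwards and the 2-pyridyl member's backwards. The shifts from the gas phase to the conductor-like model of toluene are +0.9 kcal/mol (the 2-pyridyl member) and +1.6 kcal/mol (the 4-pyridyl member); the difference was -1.6 kcal/mol and becomes -0.9 kcal/mol: a change of 0.7 kcal/mol. For this class the count runs over 196 pairs, which draw on 106 reactions: a pair's difference changes by a median of 0.3 kcal/mol, against 1.4 kcal/mol for a reaction energy alone, both as sizes; in eight pairs out of ten the change is 0.5 kcal/mol or less; of 140 pairs with a lower member in the gas phase, that member is still the lower in the conductor-like model of toluene in 133, the other one in none, and the call is too close in 7; that count includes this pair. Given a further pair from this class, take the difference in the conductor-like model of toluene to be its value in the gas phase: within 0.5 kcal/mol of that value eight times out of ten; of the 140 ranked pairs the ranking survives in 133; the 0.3 kcal/mol of a difference compares with 1.4 kcal/mol for a reaction energy on its own: at least double; whether the continuum model is right in itself, these counts do not say. In this pair the difference changes by 0.7 kcal/mol, outside the rule's 0.5 kcal/mol; the ranking that can be given in the gas phase, with the 4-pyridyl member lower, is too close to call in the conductor-like model of toluene.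

How often such an estimate holds was counted on some computed cases of the class; for further cases it may hold less often.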